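`c1csc([C:6]#[N+:8][O-:3])c1.C[C:4]([N+](=O)[O-])=[CH2:1]`

Five reacting atoms, C6, N8 and O3 of one molecule and C1 and C4 of the other, make up the ring at the saddle point of the step `c1csc([C:6]#[N+:8][O-:3])c1.C[C:4]([N+](=O)[O-])=[CH2:1]>>C[C@@:4]1([N+](=O)[O-])[O:3][N:8]=[C:6](c2cccs2)[CH2:1]1`. The step drawn here, read from left to right, is a 1,3-dipolar cycloaddition of a nitrile oxide to an alkene. In `[O-:3][N+:8]#[C:6]c1cccs1` the chain of C6, N8 and O3 hangs from a thiophene ring at C6, with a formal positive charge on N8 and a formal negative charge on O3. In `[CH2:1]=[C:4](C)[N+](=O)[O-]` C4 bears a methyl group and the nitro group, and C1 is a methylene end. Two bonds form: C6-C1 joins the chain's carbon to the methylene end, and O3-C4 joins its oxygen to the substituted carbon. C1-C4 drops to a single bond. In the product `C[C@:4]1([N+](=O)[O-])[CH2:1][C:6](c2cccs2)=[N:8][O:3]1` C4 keeps its methyl and nitro groups, C6 keeps the thiophene ring, and N8 is doubly bonded to C6.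

The saddle point and the minima on both sides were optimised at B3LYP-D3(BJ)/def2-SVP, and every other level in this discussion is a single point on those structures. How high is the barrier to this step, and how much energy separates its two sides? By how much does each number differ from one level to the next? The discussion stays with this one saddle point and leaves open which level deserves trust.

Here the level is B3LYP-D3(BJ)/def2-SVP in the gas phase, energies are told in electronic energy and a barrier is measured from the separated molecules, save where something else is named. For the climb to the saddle point, the calculation finds a 6.4 kcal/mol barrier at B3LYP-D3(BJ)/def2-SVP in the gas phase, in electronic energy, above the separated molecules. The whole step comes out with a -45.6 kcal/mol reaction energy at B3LYP-D3(BJ)/def2-SVP in the gas phase, in electronic energy, between the separate, relaxed molecules of the two sides.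

The first single point keeps the name of the functional and changes the basis set. Its climb comes out as a 5.0 kcal/mol barrier at B3LYP-D3(BJ)/6-31G(d)//B3LYP-D3(BJ)/def2-SVP in the gas phase, in electronic energy, above the separated molecules. For the whole step, the same single point gives a -48.9 kcal/mol reaction energy at B3LYP-D3(BJ)/6-31G(d)//B3LYP-D3(BJ)/def2-SVP in the gas phase, in electronic energy, between the separate, relaxed molecules of the two sides. From B3LYP-D3(BJ)/def2-SVP to B3LYP-D3(BJ)/6-31G(d)//B3LYP-D3(BJ)/def2-SVP the barrier, counted from the separated molecules, falls by 1.4 kcal/mol; both barriers are in electronic energy in the gas phase.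

The second single point changes functional and basis set at once. Here the climb comes out as a 10.9 kcal/mol barrier at ωB97M-V/def2-TZVP//B3LYP-D3(BJ)/def2-SVP in the gas phase, in electronic energy, above the separated molecules. The whole step now stands at a -53.8 kcal/mol reaction energy at ωB97M-V/def2-TZVP//B3LYP-D3(BJ)/def2-SVP in the gas phase, in electronic energy, between the separate, relaxed molecules of the two sides. From B3LYP-D3(BJ)/def2-SVP to ωB97M-V/def2-TZVP//B3LYP-D3(BJ)/def2-SVP the barrier, counted from the separated molecules, rises by 4.5 kcal/mol; both barriers are in electronic energy in the gas phase.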